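The forecaster could see the drawn structures and the bonds that change, and it could see no number from any calculation. The reaction as drawn is `c1(Cl)[c:5](c(c(nc1Cl)Cl)C(=O)N1CCOCC1)[Cl:9].c1cn[n-:1]c1>>O1CCN(C(=O)c2c(Cl)nc(Cl)c(Cl)[c:5]2-[n:1]2cccn2)CC1.[Cl-:9]`. What happens here is an attack by an anion at an aromatic carbon that carries a halogen.

Start with what the drawing offers a bench chemist. The substrate is a six-membered ring with one ring nitrogen, four chlorines and a morpholine amide. C5 bears Cl9 and stands next to the ring carbon that carries the amide. The pyrazolide is a five-membered ring with two adjacent nitrogens, and it carries the negative charge. In the product, N1 is bonded to C5 and Cl9 has left as chloride. C5-N1 forms and C5-Cl9 breaks.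

The forecaster reasoned that C5 would be the most activated ring position, because negative charge could flow onto the ring nitrogen para to it. It reasoned that the three other chlorines would add withdrawal and that the amide would add some more. The forecaster judged pyrazolide a fairly weak nucleophile, but it thought the ring very electron poor. The forecaster thought chloride a good leaving group, and it inferred a single transition state close to the addition stage. It pictured C5 turning tetrahedral, with the new bond forming and C5-Cl9 stretched beyond its normal length. The forecaster expected the climb to pay for disrupting the aromatic ring. It thought charge transfer into the ring would offset part of that cost, and it settled on its barrier figure for a stabilised anion.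

Now for the computed side. Behind the energies and structures stands a neural network potential, OrbMol v2. For the energies, the measure is gas-phase electronic energy, from the partners' complex.

How high is the step? The calculation returns an 8.2 kcal/mol barrier. The blind forecast of 13.0 kcal/mol for the barrier ended up 4.8 kcal/mol too high. For the step as a whole, the balance comes to a reaction energy of -23.5 kcal/mol between the two end minima, the products staying together as one complex. One arrangement and conformer of the partners was followed, and a lower one is not ruled out.

Next come the two bonds themselves. Charges and Wiberg bond orders come from GFN2-xTB. The computed structure has a bond order of 0.95 for C5-Cl9 at the transition state and a bond order of 0.41 for C5-N1.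

Distances give the plainer view of the same two bonds. The carbon-chlorine bond comes with a C5-Cl9 separation of 1.72 Å at the reactant end, and next to it stands a C5-Cl9 distance of 1.76 Å at the transition state. The guess of 1.97 Å for C5-Cl9 lay 0.21 Å too long. The new carbon-nitrogen bond comes with C5-N1 of length 1.41 Å at the path's product end, and next to it stands a C5-N1 distance of 1.99 Å at the transition state. The forecast of 1.90 Å for C5-N1 ended up 0.09 Å too short. The potential mimics ωB97M-V/def2-TZVPD. To match DFT on steps of this kind, the energy of the saddle point was lowered by three tenths of a kcal/mol.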